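`C[N+:2](=[CH2:7])[N-:3]C(=O)C(F)(F)F.c1coc([C:9]#[CH:1])n1`

How do these two molecules join into a single ring, and how high is the climb on the way?

Start with the bonds that have to be made, C7-C9 and N3-C1, and read them off the reaction as drawn: `C[N+:2](=[CH2:7])[N-:3]C(=O)C(F)(F)F.c1coc([C:9]#[CH:1])n1>>C[N:2]1[CH2:7][C:9](c2ncco2)=[CH:1][N:3]1C(=O)C(F)(F)F`. Nothing is drawn as breaking outright. C7-N2 drops to a single bond, and the triple bond C9-C1 drops to a double bond. The step drawn here, read from left to right, is a 1,3-dipolar cycloaddition of an azomethine imine to an alkyne.

Let us go through the atoms one at a time. On the left, C7 is a methylene carbon joined by a double bond to N2. N2 also carries a methyl group and the formal positive charge. N3 is bonded to N2, bears the formal negative charge and holds the trifluoroacetyl group. In the second molecule, C1 is the terminal alkyne carbon with its hydrogen, and C9 carries the oxazole ring.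

Now read the right-hand side the same way. C7 is joined to C9, C9 is joined to C1 by the double bond, and C1 is joined to N3. The methyl group remains on N2, the trifluoroacetyl group on N3 and the oxazole ring on C9. The product holds a five-membered ring.

We need two conventions for the walk along the path. For the numbers that come, unless the sentence names something else, read every energy as electronic energy at B3LYP-D3(BJ)/def2-SVP in the gas phase and every barrier as measured from the complex of the two partners. In the same way, by bond order is meant the Wiberg bond order in the IAO basis.

Now walk the path from the reactant end. The atoms to watch are C7 and C9, and N3 and C1. 25% of the way along the stretch of the path in which the bonds change, the electronic energy at B3LYP-D3(BJ)/def2-SVP in the gas phase lies 8.8 kcal/mol above the complex of the two partners; C7-C9 measures 2.46 Å (bond order 0.14), N3-C1 measures 2.38 Å (0.15).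

Where does the transition state lie on this stretch? The transition state is reached at 39% of the stretch of the path in which the bonds change.

How high does it stand? The calculation finds a barrier of 10.1 kcal/mol at B3LYP-D3(BJ)/def2-SVP in the gas phase, in electronic energy, above the complex of the two partners, and beside that stands a barrier of 13.2 kcal/mol at ωB97M-V/def2-TZVP//B3LYP-D3(BJ)/def2-SVP in the gas phase, in electronic energy, above the complex of the two partners.

How far have the bond changes come there? Judged by how far the bond changes have come at the transition state, 25% on average (under 40% early, over 60% late), the transition state is early; the per cent of the stretch says where it lies on the way, which is another measure. The path runs in one stage.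

Look once more at the same atoms, C7 and C9, and N3 and C1. 97% of the way along the stretch of the path in which the bonds change, the electronic energy at B3LYP-D3(BJ)/def2-SVP in the gas phase lies 35.2 kcal/mol below the complex of the two partners; C7-C9 measures 1.55 Å (bond order 0.96), N3-C1 measures 1.54 Å (1.00).

At 97% of that stretch the path is not yet at its end: the energy there lies 23.5 kcal/mol above the minimum at the product end of the path. For the step as drawn, the calculation gives a reaction energy of -58.7 kcal/mol at B3LYP-D3(BJ)/def2-SVP in the gas phase, in electronic energy, between the minima at the two ends of the path.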